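`COC(=O)C[C-:8]([CH:1]=[CH2:3])[N+:4](C)=[CH2:5]>>COC(=O)C[C:8]1=[CH:1][CH2:3][CH2:5][N:4]1C`

`C[N+:4]([C-:8](c1ccccc1F)[CH:1]=[CH2:3])=[CH2:5]>>C[N:4]1[C:8](c2ccccc2F)=[CH:1][CH2:3][CH2:5]1`

Taken from left to right as drawn, each of the two reactions is a 1,5-electrocyclisation of a C-vinyl azomethine ylide.

Both reactions share one chain of five atoms, C3, C1, C8, N4 and C5, and the same bonds change in each. On the left-hand side this chain is open: C1-C3 is a double bond at one end and N4-C5 a double bond at the other, with a terminal methylene at C3 and another at C5. C8 carries the formal negative charge and N4 the formal positive charge. On the right-hand side stands a neutral five-membered ring made of N4, C8, C1, C3 and C5. The right-hand side has the new bond C5-C3, which closes the ring, and C8-C1 rises to a double bond. C1-C3 drops to a single bond, and N4-C5 drops to a single bond. The one changed group sits directly on C8 on each side, and C8 is itself an atom whose bonds change. In the (methoxycarbonyl)methyl member this group is a methylene carrying a methyl ester, so the ester group lies one atom further off from C8. In the 2-fluorophenyl member it is a benzene ring joined to C8, with fluorine on the ring carbon next to the point of attachment.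

The level B3LYP-D3(BJ)/def2-SVP and the gas phase are common to the four reaction energies; the structures of reactants and products were optimised once, at B3LYP-D3(BJ)/def2-SVP, and their harmonic frequencies come from that level too; either member's reaction energy is a difference between the reactant and the product, each at its lowest located minimum: right-hand side less left-hand side; a difference of 1.0 kcal/mol or less is too close to call; above that, the lower reaction energy is the more negative or less positive one; free energy is meant at 298.15 K, with each molecule as an ideal gas at 1 atm.

Taken in electronic energy, the reaction energy is -38.8 kcal/mol in the (methoxycarbonyl)methyl member's case and -36.6 kcal/mol in the 2-fluorophenyl member's; the difference comes to 2.2 kcal/mol, and the lower value belongs to the (methoxycarbonyl)methyl member.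

The (methoxycarbonyl)methyl member has a reaction energy of -36.0 kcal/mol in free energy, the 2-fluorophenyl member one of -34.1 kcal/mol; the (methoxycarbonyl)methyl member's reaction energy is the lower of the two, by 1.9 kcal/mol.

The 2-fluorophenyl member's reaction energy less the (methoxycarbonyl)methyl member's equals the energy of an exchange on paper, in which the 2-fluorophenyl member's reaction runs forwards and the (methoxycarbonyl)methyl member's backwards.

Between electronic energy and free energy the shifts in reaction energy are +2.8 kcal/mol for the (methoxycarbonyl)methyl member, +2.5 kcal/mol for the 2-fluorophenyl member; the difference was +2.2 kcal/mol and becomes +1.9 kcal/mol: a change of 0.3 kcal/mol.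

For 154 counted pairs from 112 reactions of the class, the median shift of a reaction energy is 2.7 kcal/mol in size, the median change of a difference 0.3 kcal/mol; eight in ten differences change by 0.8 kcal/mol or less; a lower member is named in electronic energy in 132 pairs; in free energy that member stays lower in 125, gives way in none, and the call is too close in 7; this pair is one of the pairs counted for the class.

Looking ahead to the next pair of this class, no correction is applied: the difference in electronic energy is taken over in free energy, and eight times out of ten that misses by 0.8 kcal/mol or less; the ranking is kept in 125 of 132 ranked pairs; for a single reaction energy the median shift is 2.7 kcal/mol: at least twice a difference's 0.3 kcal/mol; what is measured is the change of the kind of energy, not the error of the harmonic treatment.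

For this pair the rule is off by 0.3 kcal/mol, a miss within the 0.8 kcal/mol that covers eight pairs in ten; the ranking is the same both times: the (methoxycarbonyl)methyl member lies lower in electronic energy and in free energy.

How often such an estimate holds was counted on some computed cases of the class; for further cases it may hold less often.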